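Five atoms make up the ring in which the bonds change at the saddle point of `N#CC[N:6]=[N+:2]=[N-:9].N#C[CH:5]=[CH2:7]>>N#CC[N:6]1[N:2]=[N:9][C@@H:5](C#N)[CH2:7]1`: N6, N2 and N9 from the azide, C5 and C7 from the alkene.

What does each reactant bring? The azide `N#CC[N:6]=[N+:2]=[N-:9]` is a chain of three nitrogens with a cyanomethyl group on N6. It is drawn with a double bond N6-N2 and a double bond N2-N9, a formal plus sign on N2 and a formal minus sign on N9. The alkene `[CH2:7]=[CH:5]C#N` has two carbons joined by a double bond. C5 bears a cyano group and one hydrogen, and C7 is a methylene end.

Which new bonds join the two? Two bonds form. N6-C7 forms between the nitrogen that bears the cyanomethyl group and the methylene end. N9-C5 forms between the outer nitrogen of the chain and the carbon that bears the cyano group. Nothing leaves: every atom of both reactants stands in the product.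

What becomes of the double bonds? N6-N2 drops to a single bond. C7-C5 drops to a single bond. N2-N9 is drawn as a double bond on both sides of the arrow, and the formal signs on N2 and N9 are gone from the drawing. N6 then has three single bonds, to the cyanomethyl group, to N2 and to C7.

What does the product look like? The product `N#CC[N:6]1[CH2:7][C@H:5](C#N)[N:9]=[N:2]1` is a triazoline, a five-membered ring as drawn, with three nitrogens in a row and two carbons. The carbon with the cyano group stands next to N9, and the methylene carbon stands next to N6. C5 carries four different substituents: hydrogen, the cyano group, N9 and C7. It is a stereocentre, drawn here as one of its two mirror forms. Both cyano groups stand unchanged as drawn, one on the ring at C5 and one on the side chain at N6.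

How high is the saddle point of this step?

Each number in a solvent rests on single points at the gas-phase geometries, in electronic energy at B3LYP-D3(BJ)/def2-SVP, and is set against the gas phase; the barrier is counted from the complex of the two partners; up to 0.5 kcal/mol counts as about the same. The calculation finds a barrier of 16.7 kcal/mol in the gas phase.

Acetonitrile lowers the barrier by 1.3 kcal/mol in the conductor-like model and lowers it by 1.9 kcal/mol in SMD. Toluene lowers the barrier by 0.5 kcal/mol in the conductor-like model and lowers it by 1.0 kcal/mol in SMD: the first counts as about the same as in the gas phase. Of the two solvents in the conductor-like model, acetonitrile gives the lower barrier, by 0.8 kcal/mol.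

By charge is meant the IAO charge. The labelled atoms are N6, N2 and N9 of the azide chain and C5 and C7 of the alkene; at them N6-C7 forms, N9-C5 forms, N6-N2 drops to a single bond and C7-C5 drops to a single bond. At the transition state the labelled atoms bear 0.26 e less charge, signs aside, than at the reactant end of the path. Of every 100 steps computed alike whose labelled atoms bear over 0.10 e less charge, signs aside, at the transition state, acetonitrile in the conductor-like model lowers the barrier in 31, leaves it about the same in 36 and raises it in 33: this step is one of the 31 with the lower barrier; in SMD acetonitrile lowers this step's barrier.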